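For the step `C(C)(=CCC/C(C)=C/[CH:3]=[CH:1]/C(NCC(C)C)=O)C.C1[CH:5]=[CH:8][CH:2]=[CH:9]1.c1(cc(cc(c1)C(F)(F)F)NC(NC1CCCCC1)=S)C(F)(F)F>>CC(=CCC/C(C)=C/[C@H:3]1[C@H:9]2C[C@H:5]([CH:8]=[CH:2]2)[C@@H:1]1C(=O)NCC(C)C)C.FC(F)(F)c1cc(C(F)(F)F)cc(c1)NC(=S)NC1CCCCC1`, how high does the barrier lie, and how long are C3-C9 and C1-C5 at the saddle?

The forecaster thought of the cyclopentadiene as the four-carbon partner and of the C3-C1 alkene of the substrate as the two-carbon partner. The forecaster had the drawings, the changing bonds, the method and the questions, and no number. It expected the aryl cyclohexyl thiourea to hold the amide carbonyl oxygen and to lower the acceptor orbital. The forecaster judged an amide to be a poor acceptor because nitrogen donation would blunt the carbonyl. The substrate alone should therefore be sluggish, and the hold of the thiourea would recover part of that. The alkenyl group on C3 should also cost some reactivity, since its conjugation with the alkene would have to be partly given up. To the forecaster the cyclopentadiene would be a very good diene that was nearly locked in the reactive shape. The forecaster weighed these points to arrive at a figure for the barrier.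

For the geometry it reasoned that polarization by the carbonyl would make C3, the beta carbon, the more electrophilic end. It expected this to favour bonding at C3 and to leave C3-C9 shorter than C1-C5. The forecaster thought that the vinyl group on C3 would partly oppose this. It argued that the group could stabilize radical-like or charge character at C3 and push some bonding toward C1. The forecaster concluded that the difference between the two lengths would be real but moderate.

This is a Diels-Alder reaction of an unsaturated carbonyl compound with a thiourea beside it. Both geometries and energies were produced by a neural network potential named OrbMol v2. The potential was built to copy ωB97M-V with def2-TZVPD. Geometries and energies both include a correction from a small network taught on related steps at the potential's target DFT level. The zero is the reactant-side minimum, with gas-phase electronic energy; at the start of the path the molecules form one complex.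

Now the height of the barrier. The climb comes out as a 23.7 kcal/mol barrier. The blind guess of 19.0 kcal/mol for the barrier came out 4.7 kcal/mol too low. The step as a whole carries a -15.7 kcal/mol reaction energy, between the path's two minima, where the products lie together as one complex. The barrier counts from one arrangement and conformer of the partners, and a lower one may exist.

Next, the bonds. In the reactants C3-C1, C9-C2 and C8-C5 are double bonds and C2-C8 is a single bond. In the product C2-C8 is a double bond, and C3-C1, C9-C2 and C8-C5 are single bonds. In the cyclopentadiene, C9 and C5 are the two ring carbons bonded to the methylene carbon. The bond orders are Wiberg's, by GFN2-xTB. Between the two reacting molecules the calculation yields a bond order of 0.35 for C3-C9 at the saddle and a bond order of 0.30 for C1-C5. The substrate's alkene shows a bond order of 1.40 for C3-C1. The ring of the cyclopentadiene shows a bond order of 1.44 for C9-C2, a bond order of 1.41 for C2-C8 and a bond order of 1.47 for C8-C5.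

The new bonds in the product give the reference for the distances, with a C3-C9 separation of 1.57 Å at the path's product end and C1-C5 measuring 1.57 Å at the path's end. The optimised saddle point has C3-C9 at 2.13 Å. The forecast of 2.17 Å for C3-C9 ended up 0.04 Å too long. The other forming bond comes to C1-C5 measuring 2.26 Å at the saddle. The guess of 2.34 Å for C1-C5 came out 0.08 Å too long. Not drawn is a hydrogen bond at all three points, from a hydrogen on nitrogen of the aryl cyclohexyl thiourea to a carbonyl oxygen. The carbonyl group on the alkene lies under the diene (endo), and the other approach is not told here.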